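How close can someone get to the barrier and the transition state of this step with nothing but the drawn structures?

That is a fair question, and the plainest way to answer it is to follow one attempt. Begin with what the forecaster could see: the two structures, the bonds that change, the level of theory, the medium and what was being asked. What it could not see was any number of the calculation, neither an energy nor a length. This is the step it had in front of it: `C1CC1[N+:1](=[CH2:4])[O-:9].c1cc(C[C:8]#[CH:2])co1>>c1cc(C[C:8]2=[CH:2][O:9][N:1](C3CC3)[CH2:4]2)co1`. As drawn, from left to right, this step is a 1,3-dipolar cycloaddition of a nitrone to an alkyne. Partner A is `[CH2:4]=[N+:1]([O-:9])C1CC1`, which bears N1, C4 and O9, and partner B is `[CH:2]#[C:8]Cc1ccoc1`, which bears C2 and C8.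

Read the drawing slowly. In partner A the nitrogen N1 bears a cyclopropyl group, a double bond to the methylene carbon C4 and a single bond to the oxygen O9, with a formal plus charge on N1 and a formal minus charge on O9. In partner B the triple bond runs between the terminal carbon C2 and the internal carbon C8, and C8 is tied through a methylene group to a furan ring. On the right of the arrow two bonds have formed, C4-C8 and O9-C2. They close a five-membered ring of C8, C2, O9, N1 and C4, and C4-N1 drops to a single bond and C8-C2 to a double bond.

Now the reasoning from those structures. The forecaster reasoned that the furylmethyl group would act as a weak alkyl donor on the triple bond. It reasoned that the alkyne therefore lacked any activating group. The alkyne would also have to bend out of linearity, and that bending should add to the cost. The forecaster argued that the climb from the complex would also include the loss of the complexation. The forecaster judged the alkyne a sluggish partner and guessed a barrier from these costs.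

For the two forming bonds the forecaster expected long distances at the saddle point, with O9-C2 the shorter of them. The terminal carbon C2 should carry the larger frontier coefficient and should be the easier end to reach. C4-C8 should form at the substituted carbon C8, so that bond was thought to trail O9-C2. Bond formation should be only partly advanced at that point, so the forecaster pictured an early transition state.

With that in hand, turn to the calculation. Unless something else is named, barriers are counted from the complex of the two partners and given in electronic energy, in the gas phase, at ωB97M-V/def2-TZVP//B3LYP-D3(BJ)/def2-SVP. Reaching the saddle point costs each partner a change of shape, and the electronic distortion energy of partner B at B3LYP-D3(BJ)/def2-SVP in the gas phase, 11.2 kcal/mol, is smaller than that of partner A, 13.0 kcal/mol. Their contact at that point brings an electronic interaction energy of -15.2 kcal/mol between the two distorted partners at the transition state at B3LYP-D3(BJ)/def2-SVP in the gas phase.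

How high is the climb, then? Keeping the structures of the saddle point and of the minima on both sides as B3LYP-D3(BJ)/def2-SVP gave them, the barrier in electronic energy above the complex of the two partners in the gas phase is 16.3 kcal/mol at B3LYP-D3(BJ)/def2-SVP, 15.5 kcal/mol at B3LYP-D3(BJ)/6-31G(d), 20.2 kcal/mol at M06-2X/6-311+G(d,p), 18.1 kcal/mol at M06-2X/6-31G(d) and 19.6 kcal/mol at ωB97M-V/def2-TZVP. The blind forecast of 17.5 kcal/mol for the barrier in electronic energy above the complex of the two partners at ωB97M-V/def2-TZVP//B3LYP-D3(BJ)/def2-SVP in the gas phase proved 2.1 kcal/mol too low. The whole step, from one end to the other, comes to a reaction energy of -41.9 kcal/mol at ωB97M-V/def2-TZVP//B3LYP-D3(BJ)/def2-SVP in the gas phase, in electronic energy, between the minima at the two ends of the path.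

Next comes the geometry of the saddle point. The optimised structure has C4-C8 measuring 2.14 Å at the transition state. The forecast of 2.30 Å for C4-C8 proved 0.16 Å too long. At the oxygen end it shows O9-C2 measuring 2.12 Å. The forecast of 2.15 Å for O9-C2 proved 0.03 Å too long, which counts as a hit. For scale, the path ends with C4-C8 measuring 1.51 Å at the product end of the path and O9-C2 measuring 1.36 Å.

Last comes the question of where on the path the saddle point stands. The path runs in one stage. Bond orders are Wiberg bond orders in the IAO basis and charges are IAO charges, at B3LYP-D3(BJ)/def2-SVP. In those terms the two forming bonds carry C4-C8 with a bond order of 0.37 at the transition state and O9-C2 with a bond order of 0.33. The bonds inside the partners carry C4-N1 with a bond order of 1.37, C8-C2 with a bond order of 2.47 and N1-O9 with a bond order of 1.23. Set beside the end of the path, C4-C8 has covered 37% of the way to its product bond order, and O9-C2 has covered 30% of the way to its product bond order. By this measure, the guess that C4-C8 would trail O9-C2 does not hold. On average the two forming bonds stand at 33% of their change in bond order. The blind forecast that the transition state would be early holds: the transition state is early.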